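How far along its path does the saddle point of this step lie, and where does that place the step among the others of its class?

The answer starts with the groups at the reacting atoms, as drawn. In `C/[N:2]=[N+:1](\C)[N-:6]c1ccccc1Cl` three nitrogen atoms form an open chain: N2, N1, N6. A methyl group sits on N2, the end of the chain that is double-bonded to N1. A second methyl group sits on N1, the central atom, which carries the formal positive charge. N6, the other end of the chain, carries the formal negative charge and bears a phenyl ring. That ring has a chlorine atom on the ring carbon next to the carbon bonded to N6. The two ends of the chain therefore bear different groups: a methyl group on N2, the chlorine-bearing phenyl ring on N6. The partner `[CH:5]#[CH:4]` has C4 and C5 joined by a triple bond, and each of these carbons bears one hydrogen and no other group. The whole step as drawn is `C/[N:2]=[N+:1](\C)[N-:6]c1ccccc1Cl.[CH:5]#[CH:4]>>C[N:2]1[N:1](C)[N:6](c2ccccc2Cl)[CH:4]=[CH:5]1`.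

As drawn, from left to right, this step is a 1,3-dipolar cycloaddition of an azimine to an alkyne.

Two bonds form in this step. N2-C5 joins the methyl-bearing end of the chain to one carbon of the alkyne, and N6-C4 joins the aryl-bearing end to the other carbon. The product `C[N:2]1[CH:5]=[CH:4][N:6](c2ccccc2Cl)[N:1]1C` is a ring of five atoms, made up of N2, N1, N6, C4 and C5 in that order around the ring. N2-N1 drops to a single bond. C5-C4, a triple bond in the alkyne, is a double bond in the product, and each of its carbons keeps its hydrogen. No bond breaks, and no atom leaves. The product as drawn has no formal charges, and every nitrogen keeps its group: methyl on N2, methyl on N1, the chlorine-bearing phenyl ring on N6. At the saddle point the reacting atoms form a ring of five atoms.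

Counted from the complex of the two partners, the energies are electronic, at B3LYP-D3(BJ)/def2-SVP in the gas phase; how far a bond has come is measured by the share made of its change in Wiberg bond order from end to end of the path. 16.9 kcal/mol is the barrier, -45.1 kcal/mol the reaction energy. The saddle point has N2-C5 at 2.06 Å (bond order 0.38) and N6-C4 at 2.19 Å (bond order 0.32). 32%: so far, on the mean, the two forming bonds have come at the saddle point; over 158 steps of the class, computed alike, the median is 30%, and the middle eight tenths run from 28% to 32%: this step lies at the upper edge of that span, within a point of its end. These steps split at their median reaction energy, -51.5 kcal/mol: the more downhill half has its saddle points at a median of 29%, the other half at 30%: within a point of each other: in this class the two halves do not part; this step is of the less downhill half. Beside two other classes computed alike, from the most downhill on, each with its median reaction energy and the median of how far the bonds have come at its saddle points: this step's class, 158 steps: -51.5 kcal/mol, 30%; a retro-Diels-Alder loss of an alkene from a bicyclooctadiene to an arene, 43 steps: -10.3 kcal/mol, 50%; a Diels-Alder reaction of an azine with an alkene, 210 steps: -7.0 kcal/mol, 42%. Eight of ten or more of the steps of this step's class keep within 2 points of its median; allow for as much on a next step of the class. At the more reliable ωB97M-V/def2-TZVP the median reaction energy for the retro-Diels-Alder loss of an alkene from a bicyclooctadiene to an arene would be about -5 kcal/mol in place of -10.3 kcal/mol. At ωB97M-V/def2-TZVP the median reaction energy for the Diels-Alder reaction of an azine with an alkene would be about -13 kcal/mol in place of -7.0 kcal/mol.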